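The reactant `[H]/N=[C:3](\C)[NH:9]/[CH:5]=[CH:8]\O` carries three groups on C3: a methyl group, an imine nitrogen with its hydrogen, and the amine nitrogen N9. N9 is bonded on its other side to C5, and C5 is joined by a double bond to C8, the carbon that bears the hydroxyl group. In the product `[H]/N=[C:3](\C)[CH:8](O)/[CH:5]=[N:9]/[H]` the carbon C3 keeps its methyl group and its imine nitrogen but now sits on C8. The new bond C3-C8 forms. The bond N9-C3 breaks. N9-C5 rises to a double bond, and C8-C5 drops to a single bond. The four atoms C3, N9, C5 and C8 make up the ring of the transition state.

What would one expect from these structures alone? The forecaster reasoned that C3 should be electrophilic because it stands between two nitrogen atoms, and that its imine nitrogen could take up electron density as the new bond grows. It reasoned that the hydroxyl group and N9 should both push electron density onto C8 (a mistake for the hydroxyl group, whose π donation goes to C5), so that C8 would act as an internal nucleophile. The forecaster therefore expected C8 to attack C3 while N9 was still attached, with the departure of N9 coming afterwards. From this sequence the forecaster expected a path with a bond-making phase and then a bond-cleaving phase. It pictured one saddle point that should lie about midway in the bond changes. The forecaster thought that a shift through a four-membered cyclic arrangement should be electronically disfavoured, and that the polarisation by the heteroatoms would take away part of that cost.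

Two conventions come before the numbers. For the energies, unless something else is named, an energy here is an electronic energy at B3LYP-D3(BJ)/def2-SVP in the gas phase, and a barrier is counted from the minimum at the reactant end of the path. For the bonds, by bond order is meant the Wiberg bond order in the IAO basis, by charge the IAO charge.

The place to look near the middle of the path is the pair of bonds at C3, the one to C8 and the one to N9: at 51% of the stretch of the path in which the bonds change the electronic energy at B3LYP-D3(BJ)/def2-SVP in the gas phase is 62.1 kcal/mol above the minimum at the reactant end of the path, with C3-C8 at 1.79 Å (bond order 0.70), N9-C3 at 1.55 Å (0.76). The location of the saddle point is settled nearby: the transition state comes at 40% of the stretch of the path in which the bonds change. Regarding its character, the blind forecast that the transition state would be central holds: judged by how far the bond changes have come, the transition state is central.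

What remains to be followed is the release of N9 from C3. At the product end of the stretch, at 100% of the stretch of the path in which the bonds change the electronic energy at B3LYP-D3(BJ)/def2-SVP in the gas phase is 24.8 kcal/mol above the minimum at the reactant end of the path, with C3-C8 at 1.56 Å (bond order 0.92), N9-C3 at 2.14 Å (0.10).

Which of the two bonds at C3 moves ahead of the other? C3-C8 reaches half of its change at 37% of the stretch of the path in which the bonds change, and N9-C3 reaches half of its change at 65% of that stretch. The blind forecast that C3-C8 would change before N9-C3 along the path holds: along the path N9-C3 lags behind C3-C8. On the number of phases, the forecast that the path would run in two stages does not hold: along the path the bonds change in one stage.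

How high is the top of the path? The optimised saddle point corresponds to a barrier of 64.1 kcal/mol in electronic energy above the minimum at the reactant end of the path at B3LYP-D3(BJ)/def2-SVP in the gas phase. A single-point energy on the same geometries gives a barrier of 64.5 kcal/mol in electronic energy above the minimum at the reactant end of the path at ωB97M-V/def2-TZVP//B3LYP-D3(BJ)/def2-SVP in the gas phase. As to the height, the blind forecast of 38.0 kcal/mol for the barrier in electronic energy above the minimum at the reactant end of the path at B3LYP-D3(BJ)/def2-SVP in the gas phase came out 26.1 kcal/mol too low.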